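Question: how does the ring-closing step `CC(=O)[CH:6]=[N+:2]=[N-:4].CO[C:9](C)=[CH2:5]>>CO[C@:9]1(C)[C@H:6](C(C)=O)[N:2]=[N:4][CH2:5]1` run, where does its transition state lie, and how high is its barrier?

Start from the drawn structures. Partner A is `CC(=O)[CH:6]=[N+:2]=[N-:4]`, which bears N2, N4 and C6, and partner B is `[CH2:5]=[C:9](C)OC`, which bears C5 and C9. In partner A, C6 carries one hydrogen and an acetyl group and is joined to N2, which is joined to the terminal N4. In partner B, C9 carries a methoxy group and a methyl group, while C5 is an unsubstituted methylene end. Two new bonds are needed: C6-C9 forms and N4-C5 forms. The product is a ring of five atoms. In the same step C9-C5 drops to a single bond and C6-N2 drops to a single bond.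

From these structures the forecaster reasoned that the acetyl group pulls electron density out of partner A and makes N4 its electrophilic end. It reasoned that the methoxy and methyl groups on C9 make C5 the nucleophilic end, and that C9 could carry positive character with the help of the oxygen lone pair. A lopsided transition state was therefore expected, with the contact at N4-C5 short and further along and the one at C6-C9 long. The forecaster judged that such a pairing of partners should react with ease, and it expected a correspondingly easy climb from the complex.

Now the geometry of the saddle point, where the reacting atoms form a ring of five atoms and the acetyl carbonyl group is s-cis to the reacting C6-N2 bond. The optimised structure has lengths of 2.27 Å for C6-C9 and 2.05 Å for N4-C5 at the transition state. For the carbon-carbon contact, the forecast of 2.50 Å for C6-C9 was 0.23 Å too long. The forecast of 2.10 Å for N4-C5 was 0.05 Å too long, which counts as a hit.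

How far has each new bond come? One definition is needed here: by bond order is meant the Wiberg bond order in the IAO basis, by charge the IAO charge, at B3LYP-D3(BJ)/def2-SVP. In the calculation, C6-C9 has covered 37% of the way to its product bond order at the transition state, and N4-C5 has covered 46% of the way to its product bond order. The blind forecast that N4-C5 would be further along than C6-C9 at the transition state has the numbers leaning in its favour: they put N4-C5 ahead, though not by enough on every measure for a firm call. As for the place on the path, the saddle point is central, and the path has a single stage.

Which partner gives electrons? At the saddle point partner B has given up 0.08 e of charge at the transition state.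

Only now the energies, with their convention: barriers are counted from the complex of the two partners; unless something else is named they are given in electronic energy, in the gas phase, at ωB97M-V/def2-TZVP//B3LYP-D3(BJ)/def2-SVP. The climb comes out as a barrier of 32.3 kcal/mol in electronic energy above the complex of the two partners at ωB97M-V/def2-TZVP//B3LYP-D3(BJ)/def2-SVP in the gas phase. Against this number, the blind forecast of 14.0 kcal/mol for the barrier in electronic energy above the complex of the two partners at ωB97M-V/def2-TZVP//B3LYP-D3(BJ)/def2-SVP in the gas phase was 18.3 kcal/mol too low. The step ends with a reaction energy of -15.2 kcal/mol in electronic energy between the minima at the two ends of the path at ωB97M-V/def2-TZVP//B3LYP-D3(BJ)/def2-SVP in the gas phase.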